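Two molecules are compared, `C[C:9]([CH3:1])=[CH:3]/[C:5](C)=[N:2]/c1ccccc1Cl` and `CCC/[N:2]=[C:5](\C)[CH:3]=[C:9](C)[CH3:1]`, and they differ in the group on N2. In the first, N2 carries a 2-chlorophenyl ring, joined through a ring carbon, with the chlorine on the neighbouring ring position. In the second, N2 carries a propyl group, joined through a saturated carbon. The rest of the skeleton is common to both. N2 is double-bonded to C5, C5 bears a methyl group and is joined to C3, C3 bears one hydrogen and is double-bonded to C9, and C9 carries two methyl groups, one of which is C1.

The reaction is drawn as `C[C:9]([CH3:1])=[CH:3]/[C:5](C)=[N:2]/c1ccccc1Cl>>C[C:9](=[CH2:1])/[CH:3]=[C:5](/C)[NH:2]c1ccccc1Cl` for the 2-chlorophenyl member and as `CCC/[N:2]=[C:5](\C)[CH:3]=[C:9](C)[CH3:1]>>CCC[NH:2]/[C:5](C)=[CH:3]\[C:9](C)=[CH2:1]` for the propyl member. H1 travels from the methyl carbon C1 to N2: H1-N2 forms and H1-C1 breaks. In the same step, C1-C9 rises to a double bond and C3-C5 rises to a double bond, while C9-C3 drops to a single bond and C5-N2 drops to a single bond. The product keeps the varied group on N2, now beside H1, and C1 has become a methylene end.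

The varied group therefore sits directly on an atom that gains a bond, and C1, the atom that loses H1, stands at the other end of the chain. The drawings leave several questions open. How high is the barrier with each group on N2? How far has each bond to H1 come at the transition state? Where does the step end?

For the energies, unless something else is named, an energy here is an electronic energy at ωB97M-V/def2-TZVP on geometries from B3LYP-D3(BJ)/def2-SVP in the gas phase and a barrier is counted from the reactant at its lowest located minimum. With the two groups in place, going from the propyl member to the 2-chlorophenyl member raises the barrier in electronic energy above the reactant at its lowest located minimum at ωB97M-V/def2-TZVP//B3LYP-D3(BJ)/def2-SVP in the gas phase by 1.6 kcal/mol, from 27.6 kcal/mol to 29.2 kcal/mol.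

The transition states come next, and by bond order is meant the Wiberg bond order in the IAO basis, by charge the IAO charge, at B3LYP-D3(BJ)/def2-SVP. The group stands on N2. The bond to ask about is therefore H1-N2, and then H1-C1 at the far end of the moving hydrogen. Which of the two has come further in each member? H1-C1 and H1-N2 are about equally far along at the transition state of the propyl member, and H1-C1 and H1-N2 are about equally far along at the transition state of the 2-chlorophenyl member. Along the path from reactant to product, the transition state is central in both members. Set side by side, the two members are about the same in the share of its change in bond order that H1-N2 has made, the share of its change in bond order that H1-C1 has made, the charge on H1, the charge on C1 and the charge on N2, all at the transition state.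

The end of the step is the remaining question: the reaction energy in electronic energy between the reactant and the product, each at its lowest located minimum at ωB97M-V/def2-TZVP//B3LYP-D3(BJ)/def2-SVP in the gas phase for the propyl member, 2.7 kcal/mol, is lower than that for the 2-chlorophenyl member, 5.0 kcal/mol. The two barriers can also be set side by side on the method used for the geometries: the barrier in electronic energy above the reactant at its lowest located minimum at B3LYP-D3(BJ)/def2-SVP in the gas phase for the propyl member, 23.6 kcal/mol, is lower than that for the 2-chlorophenyl member, 25.7 kcal/mol.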